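In `FC(F)(F)O/[CH:7]=[CH:3]/[CH2:2][O:8][CH:1]=[CH2:6]` a vinyl group, C1 and C6, hangs on the ether oxygen O8, and O8 is joined through the methylene carbon C2 to a second double bond, C3 to C7. The trifluoromethoxy group sits on C7, the outer end of that allyl part, and C6 is an unsubstituted methylene end. The six atoms C6, C1, O8, C2, C3 and C7 lie in one unbroken chain, so its two termini can meet. In the product `FC(F)(F)O[C@@H:7]([CH2:6][CH:1]=[O:8])[CH:3]=[CH2:2]` the bond C6-C7 forms and the bond O8-C2 breaks. C1-O8 rises to a double bond, which gives an aldehyde, and C2-C3 rises to a double bond, which gives a terminal vinyl group. C6-C1 drops to a single bond, and C3-C7 drops to a single bond. C7 now carries four different groups, among them the trifluoromethoxy group, and is a stereocentre. At the saddle point the reacting atoms form a ring of six atoms in a chair shape. The saddle point and the minima on both sides were optimised at B3LYP-D3(BJ)/def2-SVP in the gas phase; each of the other levels is a single point on those structures. How high is the barrier of this step, and by how much does the number differ with the level named beside it? One convention comes ahead of the energies: unless something else is named, an energy here is an electronic energy at B3LYP-D3(BJ)/def2-SVP in the gas phase, and a barrier is counted from the reactant at its lowest located minimum. For this rearrangement, the barrier in electronic energy above the reactant at its lowest located minimum in the gas phase, always with the saddle point and the minima on both sides as optimised at B3LYP-D3(BJ)/def2-SVP, comes to 28.9 kcal/mol at B3LYP-D3(BJ)/def2-SVP, 26.5 kcal/mol at B3LYP-D3(BJ)/6-31G(d) and 34.7 kcal/mol at ωB97X-D/def2-TZVP. The reaction energies make a separate set, opening at the geometry's own level with a reaction energy in electronic energy between the separate, relaxed molecules of the two sides at B3LYP-D3(BJ)/def2-SVP in the gas phase that comes to -17.0 kcal/mol. The second level yields a reaction energy in electronic energy between the separate, relaxed molecules of the two sides at B3LYP-D3(BJ)/6-31G(d)//B3LYP-D3(BJ)/def2-SVP in the gas phase that comes to -18.2 kcal/mol. The third level has a reaction energy in electronic energy between the separate, relaxed molecules of the two sides at ωB97X-D/def2-TZVP//B3LYP-D3(BJ)/def2-SVP in the gas phase that comes to -17.9 kcal/mol. Next come the shifts of the barrier against the geometry's own level, and here going from B3LYP-D3(BJ)/def2-SVP to B3LYP-D3(BJ)/6-31G(d)//B3LYP-D3(BJ)/def2-SVP, in electronic energy in the gas phase, lowers the barrier, counted from the reactant at its lowest located minimum, by 2.4 kcal/mol. For the remaining level, going from B3LYP-D3(BJ)/def2-SVP to ωB97X-D/def2-TZVP//B3LYP-D3(BJ)/def2-SVP, in electronic energy in the gas phase, raises the barrier, counted from the reactant at its lowest located minimum, by 5.8 kcal/mol.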